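`C=[CH:1]/[C:9](=[C:2](/N)C(N)=O)[NH2:6]`

Three atoms, C1, C2 and C9, make up the ring in which the bonds change at the saddle point. In the reactant `C=[CH:1]/[C:9](=[C:2](/N)C(N)=O)[NH2:6]` the vinyl carbon C1 is attached to C9, and C9 is drawn with a double bond to C2. In the product `C=[CH:1][C:2](N)(C(N)=O)[C-:9]=[NH2+:6]` the vinyl group stands on C2. The step is thus a shift of the vinyl group from one carbon to its neighbour: C2-C1 forms and C9-C1 breaks.

What is left at each end? C2 now carries four substituents: the vinyl group, an amino group, the amide group and C9. C9 keeps two neighbours, C2 and N6, and is drawn with a negative formal charge beside a positive one on N6. C2-C9 drops to a single bond, and C9-N6 rises to a double bond.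

At which level were the saddle point and the two minima located? The convention names it: unless something else is named, an energy here is an electronic energy at B3LYP-D3(BJ)/def2-SVP in the gas phase, and a barrier is counted from the minimum at the reactant end of the path.

How much does the barrier move when other levels are applied to these same structures? The levels are taken one after another, beginning with the one that keeps the basis set. In electronic energy in the gas phase, the change from B3LYP-D3(BJ)/def2-SVP to B3LYP/def2-SVP//B3LYP-D3(BJ)/def2-SVP moves the barrier, counted from the minimum at the reactant end of the path, by 0.2 kcal/mol, which counts as about the same.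

What does the next level do? In electronic energy in the gas phase, the change from B3LYP-D3(BJ)/def2-SVP to M06-2X/def2-TZVP//B3LYP-D3(BJ)/def2-SVP lowers the barrier, counted from the minimum at the reactant end of the path, by 1.8 kcal/mol.

And the remaining one? In electronic energy in the gas phase, the change from B3LYP-D3(BJ)/def2-SVP to ωB97M-V/def2-TZVP//B3LYP-D3(BJ)/def2-SVP lowers the barrier, counted from the minimum at the reactant end of the path, by 2.4 kcal/mol.

How high, then, is the climb to the three-membered ring at each level? The calculation gives the heights in the same order: keeping the structures of the saddle point and of the minima on both sides as B3LYP-D3(BJ)/def2-SVP gave them, the barrier in electronic energy above the minimum at the reactant end of the path in the gas phase is 62.7 kcal/mol at B3LYP-D3(BJ)/def2-SVP, 62.8 kcal/mol at B3LYP/def2-SVP, 60.8 kcal/mol at M06-2X/def2-TZVP and 60.3 kcal/mol at ωB97M-V/def2-TZVP.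

What does the rearranged product cost relative to the reactant? At the level of the geometry the calculation gives a reaction energy in electronic energy between the minima at the two ends of the path at B3LYP-D3(BJ)/def2-SVP in the gas phase that comes to 39.7 kcal/mol. Next comes a reaction energy in electronic energy between the minima at the two ends of the path at B3LYP/def2-SVP//B3LYP-D3(BJ)/def2-SVP in the gas phase that comes to 40.4 kcal/mol. The third level yields a reaction energy in electronic energy between the minima at the two ends of the path at M06-2X/def2-TZVP//B3LYP-D3(BJ)/def2-SVP in the gas phase that comes to 37.1 kcal/mol. The fourth yields a reaction energy in electronic energy between the minima at the two ends of the path at ωB97M-V/def2-TZVP//B3LYP-D3(BJ)/def2-SVP in the gas phase that comes to 33.6 kcal/mol.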